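Which numbers can be quoted as the barrier of `C[C@:8]1(C(F)F)[CH2:7][O:4][C:6]1=O>>C[C:8](C(F)F)=[CH2:7].O=[C:6]=[O:4]`, and where does the step lead?

The ring of the reactant has four members. C8 carries a methyl group and a difluoromethyl group, and it is bonded to C7 and C6. C7 is an unsubstituted methylene. C6 is the carbonyl carbon, and the ring oxygen O4 joins C6 to C7. Two bonds break, C8-C6 and C7-O4. C8-C7 and O4-C6 each rise to a double bond.

As drawn, from left to right, this step is a loss of carbon dioxide from a beta-lactone ([2+2] cycloreversion to an alkene).

The forecaster reasoned that positive charge would build on C7 as the oxygen leaves. It thought that an unsubstituted methylene would give that charge poor support. The forecaster judged that the difluoromethyl group would pull electron density away from the ring. The forecaster expected a barrier raised slightly by this fluorinated group. The forecaster reasoned that the ring opening and the strong double bonds of carbon dioxide would make the step clearly exothermic. It reasoned that the lost ester group should temper this.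

The level is ωB97M-V/def2-TZVP//B3LYP-D3(BJ)/def2-SVP in the gas phase and the energies are given in electronic energy, unless something else is named; a barrier is counted from the reactant at its lowest located minimum. The calculation gives the saddle point a barrier of 43.7 kcal/mol in electronic energy above the reactant at its lowest located minimum at ωB97M-V/def2-TZVP//B3LYP-D3(BJ)/def2-SVP in the gas phase. On this first figure, the blind forecast of 41.0 kcal/mol for the barrier in electronic energy above the reactant at its lowest located minimum at ωB97M-V/def2-TZVP//B3LYP-D3(BJ)/def2-SVP in the gas phase lies 2.7 kcal/mol under the calculated value.

The ladder of corrections begins with a barrier of 40.9 kcal/mol in electronic energy with zero-point energy above the reactant at its lowest located minimum at ωB97M-V/def2-TZVP//B3LYP-D3(BJ)/def2-SVP in the gas phase. The next rung is a barrier of 41.2 kcal/mol in enthalpy above the reactant at its lowest located minimum at ωB97M-V/def2-TZVP//B3LYP-D3(BJ)/def2-SVP in the gas phase. One rung further comes a barrier of 40.5 kcal/mol in free energy (harmonic, 1 atm) above the reactant at its lowest located minimum at ωB97M-V/def2-TZVP//B3LYP-D3(BJ)/def2-SVP in the gas phase.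

The treatment of low modes after Grimme places each vibration's entropy between that of a harmonic oscillator and that of a free rotor, closer to the rotor the softer the vibration, and it keeps zero-point energy and enthalpy harmonic. With that treatment the calculation arrives at a barrier of 40.6 kcal/mol in free energy (low modes after Grimme, 1 atm) above the reactant at its lowest located minimum at ωB97M-V/def2-TZVP//B3LYP-D3(BJ)/def2-SVP in the gas phase. The last rung holds a barrier of 40.5 kcal/mol in free energy (harmonic, 1 M) above the reactant at its lowest located minimum at ωB97M-V/def2-TZVP//B3LYP-D3(BJ)/def2-SVP in the gas phase, beside a barrier of 40.6 kcal/mol in free energy (low modes after Grimme, 1 M) above the reactant at its lowest located minimum at ωB97M-V/def2-TZVP//B3LYP-D3(BJ)/def2-SVP in the gas phase.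

The count has a second possible start. That start gives a barrier of 43.7 kcal/mol in electronic energy above the minimum at the reactant end of the path at ωB97M-V/def2-TZVP//B3LYP-D3(BJ)/def2-SVP in the gas phase.

The path ends at the products, and the calculation arrives at a -13.7 kcal/mol reaction energy in electronic energy between the minima at the two ends of the path at ωB97M-V/def2-TZVP//B3LYP-D3(BJ)/def2-SVP in the gas phase. Beside it stands a -15.4 kcal/mol reaction energy in electronic energy between the minima at the two ends of the path at B3LYP-D3(BJ)/def2-SVP in the gas phase. The third figure for this end is a -11.6 kcal/mol reaction energy in electronic energy between the separate, relaxed molecules of the two sides at ωB97M-V/def2-TZVP//B3LYP-D3(BJ)/def2-SVP in the gas phase.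

The blind forecast of -15.0 kcal/mol for the reaction energy in electronic energy between the separate, relaxed molecules of the two sides at ωB97M-V/def2-TZVP//B3LYP-D3(BJ)/def2-SVP in the gas phase lies 3.4 kcal/mol under the calculated value.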